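In the nitrone `C1C[N+:2]([O-:3])=[CH:5]C1`, N2 and C5 are joined by a double bond, and both stand in a ring of five atoms whose other three members are methylene groups. O3 sits on N2 and carries the formal negative charge, while N2 carries the formal positive one. C5 bears one hydrogen and a ring methylene, and N2 bears a ring methylene and O3. The partner `CCS(=O)(=O)[C:6]#[N:9]` is ethanesulfonyl cyanide. Its C6 is triple-bonded to N9 and sits directly on the sulfur, which carries two oxygens and an ethyl group besides C6. N9 bears nothing but its bond to C6. The two molecules join at these ends: N9 attaches to C5 in the new bond C5-N9, and O3 attaches to C6 in the new bond O3-C6. C5-N2 drops to a single bond, and N9-C6 goes from a triple to a double bond. The product `CCS(=O)(=O)[C:6]1=[N:9][C@@H:5]2CCC[N:2]2[O:3]1` has a new ring of five atoms, made up of O3, C6, N9, C5 and N2. C5 is now a saturated carbon bearing N9, and the formal charges on N2 and O3 are gone.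

For this reaction's class there is a card (a summary in numbers, counted over reactions of one class), made from 32 reactions that we computed ourselves; as drawn, each is a 1,3-dipolar cycloaddition of a nitrone to a nitrile; all of them pair a nitrone with a cyanoformate ester, a carbamoyl cyanide, a sulfonyl cyanide or an N,N-disubstituted cyanamide. A barrier counts from the separated molecules; all energies are electronic, at ωB97M-V/def2-TZVP//B3LYP-D3(BJ)/def2-SVP in the gas phase. On the card the middle eight tenths of the barriers run from 3.2 kcal/mol to 12.9 kcal/mol, around a median of 7.8 kcal/mol. The card's test on itself: each member is left out in turn and given the median of the others; the mean absolute error is 3.6 kcal/mol, and 19% of the estimates lie within two kcal/mol. This reaction's own estimate, made without it, is 8.3 kcal/mol. This reaction's barrier from the calculation itself is 2.5 kcal/mol. Against the card's middle eight tenths this barrier lies under the span's lower end. The estimate came out 5.8 kcal/mol too high, a miss larger than the card's mean error of 3.6 kcal/mol. At the saddle point, for C5-N9 eight of ten of the card's reactions have 1.98 Å to 2.14 Å, the card estimates 2.06 Å, and the calculation gives 2.11 Å; for O3-C6 eight of ten of the card's reactions have 1.76 Å to 1.98 Å, the card estimates 1.83 Å, and the calculation gives 1.78 Å.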